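Bonds to settle in `c1ccc([C:6]#[N+:3][N-:8][C:4](c2ccco2)=[O:1])cc1>>c1ccc(-[c:6]2[o:1][c:4](-c3ccco3)[n:8][n:3]2)cc1`: at one end of the chain O1 reaches C6 at the other end and C6-O1 forms, C4-O1 drops to a single bond, N8-C4 rises to a double bond, C6-N3 drops to a double bond, and no bond breaks outright. One molecule does all of this, with no partner.

Now the reactant itself. It is an open chain running C6, N3, N8, C4, O1, neutral overall, with a formal plus charge on N3 and a formal minus charge on N8. C6 sits at one end of the reacting chain and carries a phenyl ring. N3 stands between C6 and N8, and N8 has no group of its own beyond its two chain neighbours. C4 is the carbonyl carbon, and it carries a furan ring, attached through the ring carbon next to the furan oxygen.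

The product holds one new five-membered ring, made of two carbons, two nitrogens and one oxygen, and it has no formal charges left. O1 now bridges C6 and C4, and N3 and N8 are both ring nitrogens with no formal charge.

For this reaction's class there is a card (the numbers of one class's reactions, counted together), made from 36 reactions that we computed ourselves; as drawn, each is a ring closure of an N-acyl nitrile imine to a 1,3,4-oxadiazole; they all start from a nitrile imine with a carbon-bound group on the nitrile carbon and an acyl, methoxycarbonyl, dimethylcarbamoyl or (methylthio)carbonyl group on the end nitrogen. All energies here are electronic, at ωB97M-V/def2-TZVP//B3LYP-D3(BJ)/def2-SVP in the gas phase, and a barrier is measured from the minimum at the reactant end of the path. Eight of ten barriers of the card lie between 4.8 kcal/mol and 5.7 kcal/mol; the median is 5.1 kcal/mol. Tried on its own members, each left out in turn, the median of the others misses the calculated barrier by 0.4 kcal/mol on the mean; 100% of these estimates lie within two kcal/mol. The other members' median gives this reaction 5.1 kcal/mol. This reaction's barrier from the calculation itself is 5.4 kcal/mol. Held against the range that eight in ten of the card's barriers fill, this barrier lies inside it. The estimate stands 0.3 kcal/mol too low, which is smaller than the 0.4 kcal/mol that the card errs by on the mean. At the saddle point, C6-O1 measures 2.28 Å to 2.31 Å in eight of ten of the card's reactions, 2.30 Å by the card's estimate and 2.30 Å in the calculation.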